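The ring in which the bonds change holds six reacting atoms at the saddle point of `N#C[C:1]1=[CH:3][CH:4]=[CH:8]C1.FC(F)(F)[CH:6]=[O:2]>>N#C[C@:1]12C[C@H:8]([CH:4]=[CH:3]1)[O:2][C@H:6]2C(F)(F)F`. As drawn, from left to right, this step is a hetero-Diels-Alder reaction of a diene with a heterodienophile. The diene is `N#C[C:1]1=[CH:3][CH:4]=[CH:8]C1`, a five-membered carbon ring with double bonds at C1-C3 and C4-C8, a single bond at C3-C4, and a methylene carbon that links C8 to C1. C1 carries the cyano group, while C3, C4 and C8 each carry one hydrogen. The heterodienophile is `[O:2]=[CH:6]C(F)(F)F`, trifluoroacetaldehyde, whose carbon C6 carries the trifluoromethyl group and one hydrogen and is double-bonded to O2. Two bonds form: C1-C6 joins the cyano-bearing end of the diene to the carbonyl carbon, and C8-O2 joins the other end to the oxygen. C6-O2 drops to a single bond, as do C1-C3 and C4-C8, and C3-C4 rises to a double bond. The saddle point is exo, with the trifluoromethyl group as its reference group. In the product, C1 and C8 are the bridgeheads of a bicycle, spanned by the methylene carbon, by the new double bond C3-C4 and by the two-atom link through C6 and O2. In this class two molecules meet at the saddle point; its barriers here are measured from the separated molecules, at B3LYP-D3(BJ)/def2-SVP, on that level's own geometries and harmonic frequencies, each gas ideal at 1 atm, 298.15 K. Zero-point energy, thermal enthalpy and entropy all change on the way up; the first two changes, and minus the temperature times the third, make the electronic barrier a free energy of activation. The electronic barrier of this step, 13.9 kcal/mol, becomes 29.8 kcal/mol in free energy: the correction amounts to +15.9 kcal/mol. +14.9 kcal/mol is the entropy term by itself: where two molecules moved and turned freely, one unit does so at the saddle point, and the rest has become vibration. Four in five of 630 counted steps of the class show a correction from +14.2 kcal/mol to +15.9 kcal/mol, median +15.1 kcal/mol; this step's correction lies at the upper end of that range. An estimate for a further step of the class: its electronic barrier and 15.1 kcal/mol on top, give or take 0.9 kcal/mol; at least four counted steps in five bear that out. Tried on this step: 13.9 kcal/mol and 15.1 kcal/mol add up to 29.0 kcal/mol; the calculation gives 29.8 kcal/mol: 0.8 kcal/mol off, inside the margin.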